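Four carbon atoms react in this step, and the groups on them can be read off the reaction as drawn: `C[C:6](C)=[C:9]=O.C[C:7]#[C:1]C#N>>C[C:6]1(C)[C:9](=O)[C:1](C#N)=[C:7]1C`.

As drawn, from left to right, this step is a [2+2] cycloaddition of a ketene with an alkyne to a cyclobutenone.

What is `C[C:6](C)=[C:9]=O`? It is the ketene. Its reacting chain runs from C6 through C9 to the oxygen, with a double bond on each side of C9. C6 carries two methyl groups beside its double bond to C9. C9 carries the oxygen and no other group.

What is `C[C:7]#[C:1]C#N`? It is the alkyne, and its triple bond joins C7 to C1. C7 carries a methyl group. C1 carries a cyano group, whose carbon-nitrogen triple bond is the same on both sides of the arrow. Neither alkyne carbon bears a hydrogen.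

Which atoms of the two molecules become joined? The labels pair C6 with C7 and C9 with C1. The ketene carbon with the two methyl groups meets the alkyne carbon with the one methyl group. The ketene carbon with the oxygen meets the alkyne carbon with the cyano group.

Which bonds change? Two bonds form, C6-C7 and C9-C1, and neither exists in a reactant. C6-C9 drops to a single bond. C1-C7 is a triple bond in the alkyne and a double bond in the product. No bond breaks as drawn, and the carbon-oxygen double bond remains a double bond.

What is new in `C[C:7]1=[C:1](C#N)[C:9](=O)[C:6]1(C)C`? It has a four-membered ring of carbon atoms. C6 now bears its two methyl groups and two ring bonds. C9 is a ring carbonyl carbon. The ring double bond C1-C7 bears the cyano group on C1 and the methyl group on C7.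

Both barriers count from the separated molecules, at B3LYP-D3(BJ)/def2-SVP, with geometries and harmonic frequencies of that level, as ideal gases at 298.15 K and 1 atm each; in this class two molecules meet at the saddle point. From electronic to Gibbs free energy a barrier adds three changes: zero-point energy, thermal enthalpy, and entropy times minus the temperature. This reaction's barrier: 26.4 kcal/mol in electronic energy, 37.2 kcal/mol in free energy; the correction is +10.8 kcal/mol. The entropy term alone comes to +11.2 kcal/mol: at the saddle point two molecules move as one unit, and free motion has turned into vibration. 70 reactions of the class are counted: their median correction is +11.9 kcal/mol, and four of five run from +10.2 kcal/mol to +13.6 kcal/mol; here it lies inside that range. What to try on a further reaction of the class: add 11.9 kcal/mol, allow a margin of 1.7 kcal/mol; at least four cases in five stayed inside that. 26.4 kcal/mol plus 11.9 kcal/mol makes 38.3 kcal/mol; computed: 37.2 kcal/mol; the gap, 1.1 kcal/mol, lies inside the margin.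

How often such an estimate holds was counted on some computed cases of the class; for further cases it may hold less often.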